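Which way round does `[S-][N+]#Cc1ccccc1` add across `C/C=C/CC#N`, and how high is the barrier in each orientation?

In `c1ccc([C:6]#[N+:8][S-:3])cc1` the carbon C6 carries the phenyl ring and is bonded to N8, and N8 carries the terminal sulfur S3. In `C/[CH:9]=[CH:2]/CC#N` each alkene carbon carries one substituent: C9 bears a methyl group and C2 bears a cyanomethyl group, whose cyano group stands one methylene away from the double bond. Each end of the first molecule can meet either alkene carbon, and that gives two paths.

Path 2 is `c1ccc([C:6]#[N+:8][S-:3])cc1.C/[CH:9]=[CH:2]/CC#N>>C[C@H:9]1[S:3][N:8]=[C:6](c2ccccc2)[C@@H:2]1CC#N`: C6-C2 forms and S3-C9 forms, and the product is `C[C@H]1SN=C(c2ccccc2)[C@@H]1CC#N`. Path 1 is `c1ccc([C:6]#[N+:8][S-:3])cc1.C/[CH:9]=[CH:2]/CC#N>>C[C@@H:9]1[C:6](c2ccccc2)=[N:8][S:3][C@H:2]1CC#N`: C6-C9 forms and S3-C2 forms, and the product is `C[C@@H:9]1[C:6](c2ccccc2)=[N:8][S:3][C@H:2]1CC#N`. On path 2 the sulfur ends up on the carbon with the methyl group, on path 1 on the carbon with the cyanomethyl group. On both paths the double bond between C2 and C9 drops to a single bond, the triple bond between C6 and N8 drops to a double bond, and the two new bonds close a ring of S3, N8, C6, C2 and C9.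

From the structures alone, neither substituent would be expected to conjugate with the double bond. The forecaster reasoned that the methyl group on C9 would donate and the cyanomethyl group on C2 would withdraw weakly. It reasoned that both effects would polarize the alkene the same way. The forecaster assumed that sulfur would be the nucleophilic end of the dipole. The forecaster reasoned that S3 should seek C9 and that C6 should seek C2. The forecaster thought that the cyanomethyl group would pull weakly the other way at the forming carbon-carbon bond because it would be a little larger than methyl. The forecaster judged that the preference should stay weak. The forecaster expected that path 2 would have the lower barrier.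

Energies are given in electronic energy at ωB97M-V/def2-TZVP//B3LYP-D3(BJ)/def2-SVP in the gas phase and a barrier is counted from the separated molecules, unless something else is named. As to the order of the two barriers, the blind forecast that path 2 would have the lower barrier does not hold: the barrier in electronic energy above the separated molecules at ωB97M-V/def2-TZVP//B3LYP-D3(BJ)/def2-SVP in the gas phase on path 2, 11.0 kcal/mol, is higher than that on path 1, 8.2 kcal/mol. The blind forecast of 1.3 kcal/mol for the gap by which path 2 would lie below the other, both barriers taken in electronic energy above the separated molecules at ωB97M-V/def2-TZVP//B3LYP-D3(BJ)/def2-SVP in the gas phase, came out 4.1 kcal/mol too large.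

Next come the transition states. The forming bonds come to 2.24 Å for C6-C2 and 2.69 Å for S3-C9 at the transition state of path 2, and to 2.17 Å for C6-C9 and 2.67 Å for S3-C2 at the transition state of path 1. As to where on the path these structures lie, the transition state is early in both paths. For progress and charge at these points, the bond orders are of Wiberg's kind, in the IAO basis and the charges are IAO charges, at B3LYP-D3(BJ)/def2-SVP. C6-C2 and S3-C9 are about equally far along at the transition state of path 2. At the sulfur end, the charge on S3 at the transition state of path 2, 0.05 e, is more positive than that at the transition state of path 1, 0.01 e. The alkene carbons carry a charge of -0.17 e on C2 at the transition state of path 2 and a charge of -0.11 e on C9. In the other orientation they carry a charge of -0.15 e on C9 at the transition state of path 1 and a charge of -0.13 e on C2.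

For the two ring products, the reaction energy in electronic energy between the separate, relaxed molecules of the two sides at ωB97M-V/def2-TZVP//B3LYP-D3(BJ)/def2-SVP in the gas phase on path 2, -52.0 kcal/mol, and that on path 1, -52.2 kcal/mol, are about the same. Setting the two orientations side by side, the calculation has it that the barrier in electronic energy above the separated molecules at ωB97M-V/def2-TZVP//B3LYP-D3(BJ)/def2-SVP in the gas phase of path 1 lies 2.8 kcal/mol below that of path 2. The answer to the question is that path 1 is favoured over path 2, of the paths computed. Finally, the barrier in electronic energy above the separated molecules at B3LYP-D3(BJ)/def2-SVP in the gas phase on path 2, 6.3 kcal/mol, is higher than that on path 1, 4.1 kcal/mol.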